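What does it take to pull a one-atom carbonyl bridge out of a bicyclic ketone? The step reads `COC(=O)[C:2]1=[C:6](CC#N)[C@@H:3]2CC[C@H:9]1[C:8]2=[O:5]>>COC(=O)[C:2]1=[CH:9]CC[CH:3]=[C:6]1CC#N.[C-:8]#[O+:5]`. The step drawn here, read from left to right, is a cheletropic loss of carbon monoxide from a cyclic ketone to a diene.

In the reactant, C8 carries O5 and spans C3 and C9, the two bridgehead carbons of a six-membered ring. That ring also holds a double bond between C2 and C6. C2 bears the ester group and is bonded to C9, while C6 bears the cyanomethyl group and is bonded to C3. The two ends of the bridge therefore have different neighbours. Two bonds break, C3-C8 and C9-C8, and carbon monoxide leaves. In the ring, C3-C6 rises to a double bond, C2-C9 rises to a double bond, and C6-C2 drops to a single bond, while in the departing carbon monoxide C8-O5 rises to a triple bond.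

With different groups near C3 and C9, do the two breaking bonds reach the same length at the saddle point? The reactant has C3-C8 measuring 1.55 Å at the reactant end of the path and C9-C8 measuring 1.55 Å. The saddle point, with a single imaginary frequency of 487i cm-1, has C3-C8 at 2.22 Å and C9-C8 at 2.01 Å at the transition state.

How far has each bond changed there? By convention here, the charges are IAO charges and the bond orders are of Wiberg's kind, in the IAO basis, at B3LYP-D3(BJ)/def2-SVP. In these terms, the bond order of C3-C8 at the transition state, 0.32, is smaller than that of C9-C8, 0.44. C3-C8 has covered 64% of the way to its product bond order at the transition state, and C9-C8 has covered 51% of the way to its product bond order. The two breaking bonds have made 58% of their change in bond order on average, and this is a central transition state. The path runs in one stage.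

Inside the ring, the same structure has a C3-C6 bond order of 1.44 at the transition state, a C2-C9 bond order of 1.31 and a C6-C2 bond order of 1.31. The departing carbonyl unit shows a C8-O5 bond order of 2.27.

Which bond carries the motion across the saddle point? Of the stretching of the two breaking bonds in the imaginary mode, C3-C8 makes up 32%, and of the stretching of the two breaking bonds in the imaginary mode, C9-C8 makes up 68%.

How high is the saddle point? For the energies, unless the sentence names something else, read every energy as electronic energy at PBE0-D3(BJ)/def2-SVP on geometries from B3LYP-D3(BJ)/def2-SVP in the gas phase and every barrier as measured from the reactant at its lowest located minimum. In the calculation, level after level on the same structures (the saddle point and the minima on both sides, from B3LYP-D3(BJ)/def2-SVP), the barrier in electronic energy above the reactant at its lowest located minimum in the gas phase reads 35.3 kcal/mol at B3LYP-D3(BJ)/def2-SVP, 35.6 kcal/mol at M06-2X/6-311+G(d,p), 35.7 kcal/mol at M06-2X/def2-TZVP, 41.2 kcal/mol at ωB97X-D/def2-TZVP and 42.4 kcal/mol at PBE0-D3(BJ)/def2-SVP.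

Where does the step end, once the diene and carbon monoxide have separated? The step closes with a reaction energy that comes to 23.0 kcal/mol in electronic energy between the separate, relaxed molecules of the two sides at PBE0-D3(BJ)/def2-SVP//B3LYP-D3(BJ)/def2-SVP in the gas phase. For steps of this kind the more reliable ωB97M-V/def2-TZVP puts the reaction energy about 15 kcal/mol lower than PBE0-D3(BJ)/def2-SVP does, which would make it about +8 kcal/mol for this step.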